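The step to be examined, `CC[C:4](/[CH:3]=[N:8]/C1CCC1)=[N+:6]=[N-:5]>>CC[c:4]1[cH:3][n:8](C2CCC2)[n:5][n:6]1`, has one bond to make, N8-N5, and none to break. The step drawn here, read from left to right, is a ring closure of an alpha-diazoimine to a 1,2,3-triazole. In the reactant, C4 carries an ethyl group, the diazo group through N6, and C3. N6 bears the formal positive charge and the terminal N5 the formal negative charge. C3 carries one hydrogen and a double bond to the imine nitrogen N8, which bears a cyclobutyl group. Read along the chain N5, N6, C4, C3, N8, the two ends are the atoms that the new bond joins. In the product, `CC[c:4]1[cH:3][n:8](C2CCC2)[n:5][n:6]1`, N8-N5 closes a five-membered ring of three nitrogens and two carbons, and the formal charges are gone. With the ring written in localised bonds, C3-C4 rises to a double bond, and N8-C3 and C4-N6 drop to single bonds. N8 now bears the cyclobutyl group, C3 and N5. Electronic energies in the gas phase, barriers from the reactant at its lowest located minimum; both levels on geometries from B3LYP-D3(BJ)/def2-SVP. From B3LYP-D3(BJ)/def2-SVP to ωB97M-V/def2-TZVP this step's barrier goes from 9.7 kcal/mol to 10.5 kcal/mol: by +0.8 kcal/mol. In its class the 92 steps computed alike have a median move of +2.0 kcal/mol; eight of ten are found in the span from +0.6 kcal/mol to +2.6 kcal/mol: this step lies inside that span. For a next step of this class computed alike, add the class's median to its barrier at B3LYP-D3(BJ)/def2-SVP and allow 1.4 kcal/mol either way for the barrier at ωB97M-V/def2-TZVP: in eight of ten cases or more a counted step stayed within the allowance. With nothing added this step's barriers at B3LYP-D3(BJ)/def2-SVP and at ωB97M-V/def2-TZVP lie 0.8 kcal/mol apart; the sum with the median, 11.7 kcal/mol, is 1.2 kcal/mol off, within the allowance; here the barrier at B3LYP-D3(BJ)/def2-SVP taken as it is lies nearer than the sum. None of the 92 steps counted is this step.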